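In `Fc1ccccc1[C@:4]12O[C@H:3]([CH:2]=[CH:6]1)[C:5](C(F)(F)F)=[C:1]2C(F)(F)F>>Fc1ccccc1-[c:4]1o[cH:3][c:5](C(F)(F)F)[c:1]1C(F)(F)F.[CH:6]#[CH:2]`, the bonds that have to be broken are C4-C6 and C3-C2, and every other change is one of bond order between atoms that are already joined. The step drawn here, read from left to right, is a retro-Diels-Alder loss of an alkyne from a 7-oxanorbornadiene to a furan.

The reactant is a bicyclic ether with two bridgehead carbons, C4 and C3, linked by three bridges. One bridge is a single oxygen atom, bonded to both C4 and C3. The second bridge runs from C3 to C2, across the C2-C6 double bond, and on to C4; C2 and C6 each carry one hydrogen. The third bridge runs from C3 to C5, across the C1-C5 double bond, and on from C1 to C4; C5 and C1 each carry a trifluoromethyl group. The six carbons C1 to C6 thus form a six-membered ring containing both double bonds, and the oxygen spans that ring from C4 to C3. The oxygen also closes two five-membered rings, one through C2 and C6, the other through C1 and C5. Bridgehead C3 bears a hydrogen. Bridgehead C4 bears a fluorophenyl ring, with the fluorine on the ring carbon next to the point of attachment. Both bridgeheads are drawn as stereocentres.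

Breaking C4-C6 and C3-C2 removes the unit of C2 and C6 from the skeleton. In that unit, C2-C6 rises to a triple bond, and the product is ethyne. In the five-membered ring of oxygen, C4, C1, C5 and C3, C4-C1 rises to a double bond, C5-C3 rises to a double bond and C1-C5 drops to a single bond. This new furan ring has no stereocentre.

Counted from the reactant at its lowest located minimum; in this class one molecule passes through the saddle point; all at B3LYP-D3(BJ)/def2-SVP, geometries and harmonic frequencies too, as an ideal gas at 298.15 K and 1 atm. A Gibbs free energy of activation adds to the electronic barrier the changes in zero-point energy, thermal enthalpy and, times minus the temperature, entropy. This reaction's barrier: 36.7 kcal/mol in electronic energy, 33.9 kcal/mol in free energy; the correction is -2.8 kcal/mol. One molecule keeps its translation and nearly all its rotation: the entropy term alone comes to -0.3 kcal/mol. In the 196 reactions counted for this class the median correction is -3.8 kcal/mol, four in five from -4.4 kcal/mol to -3.0 kcal/mol; here it lies over that range. What to try on a further reaction of the class: take off 3.8 kcal/mol, allow a margin of 0.8 kcal/mol; at least four cases in five stayed inside that. For this reaction the median correction gives 32.9 kcal/mol, the computed barrier 33.9 kcal/mol: a gap of 1.0 kcal/mol, outside the margin.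

How often such an estimate holds was counted on some computed cases of the class; for further cases it may hold less often.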